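Look at what you are given: `[N-:7]=[N+:1]=[O:3]` and `CC[C:9]1=[CH:8]CCCC1`. Start with the alkene. Its double bond runs between C8 and C9, inside a six-membered ring. C9 carries the ethyl group and a ring carbon, and it has no hydrogen. C8 carries one hydrogen and a ring carbon. Now the other molecule. It is a chain of three atoms, N7, N1 and O3, with N1 in the middle. As drawn, N1 bears a formal plus charge, N7 bears a formal minus charge, and O3 has none.

What must happen here? Both ends of the chain must bond to the alkene, one end to each carbon. That leaves two ways round, so write them both down. Here is the first: `[N-:7]=[N+:1]=[O:3].CC[C:9]1=[CH:8]CCCC1>>CC[C@:9]12CCCC[C@H:8]1[O:3][N:1]=[N:7]2`. On this ethyl-bearing carbon at nitrogen path, O3-C8 forms and N7-C9 forms. Here is the second: `[N-:7]=[N+:1]=[O:3].CC[C:9]1=[CH:8]CCCC1>>CC[C@:9]12CCCC[C@H:8]1[N:7]=[N:1][O:3]2`. On this ethyl-bearing carbon at oxygen path, O3-C9 forms and N7-C8 forms. Each product has a five-membered ring of O3, N1, N7 and the two alkene carbons, fused to the six-membered ring. In each, C8-C9 drops to a single bond and O3-N1 drops to a single bond.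

Which way round would you pick from the drawings alone? The forecaster reasoned that the alkene would act as the nucleophile and the dipole as the electrophile. It reasoned that the alkyl groups on C9 would push electron density toward C8, and that C8 would begin the bonding. The forecaster judged that C9 would be the site best able to tolerate positive charge. It argued that N7 would be the better electrophilic end, since the more electronegative O3 should hold its density tightly. The leading bond should then be N7-C8, with O3 closing onto C9. The opposite pairing would be electronically mismatched and would also put the nitrogen end next to the ethyl group and the ring. The forecaster expected that the ethyl-bearing carbon at oxygen path would have the lower barrier.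

For the energies, unless something else is named, an energy here is an electronic energy at ωB97M-V/def2-TZVP on geometries from B3LYP-D3(BJ)/def2-SVP in the gas phase and a barrier is counted from the separated molecules. The blind forecast that the ethyl-bearing carbon at oxygen path would have the lower barrier does not hold: the barrier in electronic energy above the separated molecules at ωB97M-V/def2-TZVP//B3LYP-D3(BJ)/def2-SVP in the gas phase on the ethyl-bearing carbon at oxygen path, 28.7 kcal/mol, and that on the ethyl-bearing carbon at nitrogen path, 29.7 kcal/mol, are about the same.

Now walk to the saddle points. At each, the reacting atoms form a ring of five atoms. What do the new bonds measure? The calculation has O3-C8 at 2.11 Å and N7-C9 at 2.00 Å at the transition state of the ethyl-bearing carbon at nitrogen path. For the other path you read O3-C9 at 2.12 Å and N7-C8 at 2.01 Å at the transition state of the ethyl-bearing carbon at oxygen path. One word on terms: by bond order is meant the Wiberg bond order in the IAO basis, by charge the IAO charge, at B3LYP-D3(BJ)/def2-SVP. How far along the path do these structures stand? The transition state is central in both paths. Ask next about the ends of the chain: the two paths are about the same in the charge on O3 and the charge on N7, all at the transition state. Now turn to the alkene carbons. You find C8 with a charge of -0.07 e at the transition state of the ethyl-bearing carbon at nitrogen path and C9 with a charge of 0.03 e. On the other path you find C8 with a charge of -0.13 e at the transition state of the ethyl-bearing carbon at oxygen path and C9 with a charge of 0.09 e.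

Put the two barriers side by side, and the barrier in electronic energy above the separated molecules at ωB97M-V/def2-TZVP//B3LYP-D3(BJ)/def2-SVP in the gas phase of the ethyl-bearing carbon at nitrogen path and that of the ethyl-bearing carbon at oxygen path lie 1.0 kcal/mol apart, which counts as about the same. The ethyl-bearing carbon at oxygen path and the ethyl-bearing carbon at nitrogen path lie too close to name a winner. What about the products? For these, the reaction energy in electronic energy between the separate, relaxed molecules of the two sides at ωB97M-V/def2-TZVP//B3LYP-D3(BJ)/def2-SVP in the gas phase on the ethyl-bearing carbon at oxygen path, -13.7 kcal/mol, and that on the ethyl-bearing carbon at nitrogen path, -13.3 kcal/mol, are about the same. One more comparison of barriers: the barrier in electronic energy above the separated molecules at B3LYP-D3(BJ)/def2-SVP in the gas phase on the ethyl-bearing carbon at oxygen path, 23.2 kcal/mol, and that on the ethyl-bearing carbon at nitrogen path, 24.2 kcal/mol, are about the same.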